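How far apart do two kinds of calculation put the barrier of this step, and what do I allow for on a next step of its class?

Start with the drawing, `C[CH:7]=[CH2:8].C=[CH:2][N:4](N)O>>C=[CH:2][CH:7](C)[CH2:8][N:4](N)O`, and the groups at its reacting atoms: C7 of propene bears a methyl group and one hydrogen, C8 is the methylene end of the double bond, C2 is the inner carbon of a vinyl group, and N4, bonded to C2, bears an amino group and a hydroxyl group. A class here gathers steps in which the same bonds change; in this step a carbon-carbon bond forms, a carbon-nitrogen bond forms, a carbon-nitrogen bond breaks and a carbon-carbon double bond becomes a single bond; its fellow members are steps that start from two molecules, from a public data set, recomputed here. For the class it counts which bonds change and which of them share an atom, nothing else in the molecules; no member has more than 10 non-hydrogen atoms.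

Two molecules meet here: propene, with its one carbon-carbon double bond, and a vinyl compound whose nitrogen N4 holds three single bonds, to C2, to the amino nitrogen and to the hydroxyl oxygen. Now take the labels in turn. N4-C2 breaks. The vinyl carbon C2 takes up C7 in a new bond, C7-C2, and N4 takes up C8 in a new bond, C8-N4. C7-C8 drops to a single bond. At the saddle point C2, N4, C7 and C8 form a ring of four atoms. In the product, C7 bears the vinyl group beside its methyl group and hydrogen, and C8, with its two hydrogens, bears N4 with the amino and hydroxyl groups.

Gas phase, electronic energies, barriers from the separated molecules; the geometries come from B3LYP-D3(BJ)/def2-SVP. This step's barrier reads 59.4 kcal/mol at M06-2X/def2-TZVP and 60.5 kcal/mol at ωB97M-V/def2-TZVP, a move by +1.1 kcal/mol. Eight of ten of the 217 steps of its class computed alike show a move between -2.0 kcal/mol and +0.2 kcal/mol, with a median of -0.9 kcal/mol: this step lies over the upper end of that span. The class moves by -0.9 kcal/mol in the median, by less than its allowance; on a single step the median may help or not; for a next step computed alike expect the barrier at ωB97M-V/def2-TZVP within 1.1 kcal/mol of its barrier at M06-2X/def2-TZVP plus the class's median: it held in eight of ten or more of these steps. With nothing added this step's barriers at M06-2X/def2-TZVP and at ωB97M-V/def2-TZVP lie 1.1 kcal/mol apart; adding the median gives 58.5 kcal/mol and leaves 2.0 kcal/mol: outside the allowance; here the barrier at M06-2X/def2-TZVP taken as it is lies nearer than the sum. This step belongs to the 217 steps counted.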